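Chloro member: `Cl[C:2]1=[CH:5][C:10](=[O:6])[C:4](=[O:9])[O:8]1>>Cl[C:2]([CH:5]=[C:10]=[O:6])=[O:8].[C-:4]#[O+:9]`. Difluoromethyl member: `FC(F)[C:2]1=[CH:5][C:10](=[O:6])[C:4](=[O:9])[O:8]1>>FC(F)[C:2]([CH:5]=[C:10]=[O:6])=[O:8].[C-:4]#[O+:9]`.

The two reactions drawn here belong to one class: read from left to right, each is a loss of carbon monoxide from a furan-2,3-dione to an alpha-oxoketene.

One change between the two structures: the group on C2, a chlorine atom in the chloro member and a difluoromethyl group in the difluoromethyl member. Each reactant is a five-membered ring with one oxygen in it. Going round the ring: C2, C5, C10, C4, O8, and back to C2. C2 and C5 share the ring double bond, C10 carries the ketone oxygen O6, C4 carries the carbonyl oxygen O9, and O8 links C4 to C2. In both members two bonds break, O8-C4 and C4-C10, and no bond forms as drawn. C4 and O9 leave the ring, C4-O9 rises to a triple bond, and what stays is an open chain. O8-C2 rises to a double bond, so O8 becomes a carbonyl oxygen on C2. C5-C2 drops to a single bond and C10-C5 rises to a double bond, which leaves C10 as the middle carbon of a ketene, with O6 at its end. The varied group stays on C2: this atom belongs to neither breaking bond, stands next to O8, and is itself part of O8-C2 and C5-C2. Products: carbon monoxide from both members, plus the ketene, an acid chloride at C2 in the chloro member and a difluoromethyl ketone at C2 in the difluoromethyl member.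

Gaps of 1.0 kcal/mol or less are left uncalled; the two barriers have the same kind of zero: the reactant at its lowest located minimum; the geometries come from the gas phase for both media; the barriers are given in electronic energy, all of them at B3LYP-D3(BJ)/def2-SVP. In the gas phase, the chloro member has a barrier of 17.6 kcal/mol and the difluoromethyl member one of 23.9 kcal/mol; the chloro member's is the lower by 6.3 kcal/mol. For the chloro member the barrier in a conductor-like polarizable continuum model of acetonitrile is 19.7 kcal/mol, for the difluoromethyl member it is 26.8 kcal/mol: the two lie 7.1 kcal/mol apart, and the chloro member has the lower barrier. Between the gas phase and the conductor-like model of acetonitrile the two barriers move by +2.1 kcal/mol (the chloro member) and +2.9 kcal/mol (the difluoromethyl member); with its sign, as the difluoromethyl member's barrier less the chloro member's, the gap reads +6.3 kcal/mol and then +7.1 kcal/mol: a move of 0.8 kcal/mol. Taking the counted pairs of the class together, 345 pairs of 238 reactions, a single barrier moves by a median of 3.0 kcal/mol, the gap of a pair by a median of 0.4 kcal/mol, signs left aside; eight of ten gaps stay within 0.9 kcal/mol; where the gap is called in the gas phase, in 196 pairs, the order holds in the conductor-like model of acetonitrile in 183, turns in none and is too close to call in 13; this pair is one of those counted. Turning to a further pair of the class, the gap in the conductor-like model of acetonitrile is usually found within 0.9 kcal/mol of the gap in the gas phase; a single barrier is another matter: its median move, 3.0 kcal/mol, is at least twice the gap's, 0.4 kcal/mol; these numbers leave aside how near the continuum model comes to the truth. Worked on this pair: a move of 0.8 kcal/mol, within the allowance of 0.9 kcal/mol; and the order stands: the lower barrier is the chloro member's in the gas phase and in the conductor-like model of acetonitrile.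

How often such an estimate holds was counted on some computed cases of the class; for further cases it may hold less often.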